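A: Start from the drawing, `CC(C)C[C:7]([CH2:1][O:3][CH:5]=[CH2:2])=[CH2:6]`. C7 carries an isobutyl group, the methylene C1 and the terminal methylene C6. C1 is bonded to O3, and O3 sits on C5 of a vinyl group that ends in the methylene C2.
B: And the product?
A: `CC(C)C[C:7](=[CH2:1])[CH2:6][CH2:2][CH:5]=[O:3]`. C2-C6 forms and O3-C1 breaks. C5-O3 rises to a double bond, giving an aldehyde. C1-C7 rises to a double bond. C2-C5 drops to a single bond, and C7-C6 drops to a single bond.
B: The shape of the transition state?
A: The reacting atoms form a ring of six atoms, a chair.
B: What would one say about the height, from the structures alone?
A: The forecaster reasoned that the alkyl group on the central allyl carbon should stabilise the transition state mildly. It reasoned that no other substituent would speed the step. For the reaction energy, the forecaster argued that trading an ether bond and an alkene for a carbonyl group should release energy, and it thought that the disubstituted alkene of the product would add a little.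
B: Then fix a convention.
A: Here it is: what follows is electronic energy at ωB97M-V/def2-TZVP on geometries from B3LYP-D3(BJ)/def2-SVP in the gas phase wherever nothing else is named, with each barrier counted from the reactant at its lowest located minimum. The chair saddle point stands at a barrier in electronic energy above the reactant at its lowest located minimum at ωB97M-V/def2-TZVP//B3LYP-D3(BJ)/def2-SVP in the gas phase that comes to 33.5 kcal/mol.
B: The blind forecast of 27.0 kcal/mol for the barrier in electronic energy above the reactant at its lowest located minimum at ωB97M-V/def2-TZVP//B3LYP-D3(BJ)/def2-SVP in the gas phase came out 6.5 kcal/mol too low.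
A: On the energy of the step itself, the blind forecast of -18.0 kcal/mol for the reaction energy in electronic energy between the separate, relaxed molecules of the two sides at ωB97M-V/def2-TZVP//B3LYP-D3(BJ)/def2-SVP in the gas phase came out 0.4 kcal/mol too low, which counts as a hit.
B: Now change the kind of energy. What is zero-point energy, briefly?
A: It is the vibrational energy that a molecule keeps even in its lowest vibrational state.
B: With it included?
A: Then one quotes a barrier in electronic energy with zero-point energy above the reactant at its lowest located minimum at ωB97M-V/def2-TZVP//B3LYP-D3(BJ)/def2-SVP in the gas phase that comes to 32.0 kcal/mol. The next kind is a barrier in enthalpy above the reactant at its lowest located minimum at ωB97M-V/def2-TZVP//B3LYP-D3(BJ)/def2-SVP in the gas phase that comes to 31.6 kcal/mol.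
B: And free energy?
A: That reads as a barrier in free energy (harmonic, 1 atm) above the reactant at its lowest located minimum at ωB97M-V/def2-TZVP//B3LYP-D3(BJ)/def2-SVP in the gas phase that comes to 32.8 kcal/mol. Treating the low modes differently yields a barrier in free energy (low modes after Grimme, 1 atm) above the reactant at its lowest located minimum at ωB97M-V/def2-TZVP//B3LYP-D3(BJ)/def2-SVP in the gas phase that comes to 32.6 kcal/mol, and the other standard state leaves a barrier in free energy (low modes after Grimme, 1 M) above the reactant at its lowest located minimum at ωB97M-V/def2-TZVP//B3LYP-D3(BJ)/def2-SVP in the gas phase that comes to 32.6 kcal/mol.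
B: Same geometries, other levels?
A: Keeping the structures of the saddle point and of the minima on both sides as B3LYP-D3(BJ)/def2-SVP gave them, the barrier in electronic energy above the reactant at its lowest located minimum in the gas phase is 28.6 kcal/mol at B3LYP-D3(BJ)/def2-SVP, 32.9 kcal/mol at ωB97X-D/6-311+G(d,p), 33.8 kcal/mol at ωB97X-D/def2-TZVP and 33.5 kcal/mol at ωB97M-V/def2-TZVP.
B: As shifts?
A: Set against B3LYP-D3(BJ)/def2-SVP, ωB97X-D/6-311+G(d,p)//B3LYP-D3(BJ)/def2-SVP raises the barrier, counted from the reactant at its lowest located minimum, by 4.3 kcal/mol, both in electronic energy in the gas phase. Likewise, set against B3LYP-D3(BJ)/def2-SVP, ωB97X-D/def2-TZVP//B3LYP-D3(BJ)/def2-SVP raises the barrier, counted from the reactant at its lowest located minimum, by 5.1 kcal/mol, both in electronic energy in the gas phase.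
B: Finally the medium.
A: For toluene, going from the gas phase to the SMD (solvation model based on density) continuum model of toluene at B3LYP-D3(BJ)/def2-SVP, in electronic energy, moves the barrier, counted from the reactant at its lowest located minimum, by 0.8 kcal/mol, which counts as about the same. For acetonitrile, going from the gas phase to the SMD (solvation model based on density) continuum model of acetonitrile at B3LYP-D3(BJ)/def2-SVP, in electronic energy, moves the barrier, counted from the reactant at its lowest located minimum, by 0.9 kcal/mol, which counts as about the same.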